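Let us put the step on the board: `[CH:6]#[N+:2][NH-:5].C[C:3](CC#N)=[CH2:4]>>C[C@@:3]1(CC#N)[CH:6]=[N:2][NH:5][CH2:4]1`.

The forecaster thought straight away of C3, the alkene carbon that carries a methyl group and a cyanomethyl group.

As drawn, from left to right, this step is a 1,3-dipolar cycloaddition of a nitrile imine to an alkene.

Partner A is `[CH:6]#[N+:2][NH-:5]`, which bears N2, N5 and C6, and partner B is `[CH2:4]=[C:3](C)CC#N`, which bears C3 and C4.

We can read the rest off the drawing. C6-C3 and N5-C4 are the two bonds that form, and the product ring holds five atoms: C3, C6, N2, N5 and C4. In that ring C3 has four carbon neighbours.

Now we follow the forecaster's reasoning from these structures. The forecaster reasoned that C6 would have to land on the substituted alkene carbon. It expected that new quaternary centre to cost energy at the transition state. The forecaster judged that the substituents would give the alkene no real help, with the cyano group one carbon away and only mildly withdrawing. The forecaster concluded that these features should raise the barrier from the complex.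

The forecaster pictured N5-C4 as the shorter of the two new bonds at the transition state, since C4 should be the easier carbon to reach. C6-C3 was expected to stay the longer one. The forecaster argued that making two sigma bonds from one pi bond and a dipole should release a great deal of energy. It therefore expected an early transition state.

Now we turn to what the calculation does with these structures. The optimised saddle point carries a single imaginary frequency of 412i cm-1, and the path has a single stage.

We begin with the bond to the substituted carbon. The calculation has C6-C3 measuring 2.31 Å at the transition state. The forecast of 2.45 Å for C6-C3 was 0.14 Å too long, which counts as a hit. In the finished ring the same pair of atoms stands with C6-C3 measuring 1.53 Å at the product end of the path.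

Back at the saddle point, the nitrogen end of partner A shows N5-C4 measuring 2.34 Å at the transition state. The forecast of 2.20 Å for N5-C4 was 0.14 Å too short, which counts as a hit. The finished ring has N5-C4 measuring 1.47 Å at the product end of the path.

Next come bond orders and charges, and we fix what we mean by them: the charges are IAO charges and the bond orders are of Wiberg's kind, in the IAO basis, at B3LYP-D3(BJ)/def2-SVP. The two new bonds stand at a C6-C3 bond order of 0.27 at the transition state and an N5-C4 bond order of 0.27. The bonds already present in the partners appear with a C6-N2 bond order of 2.14, a C3-C4 bond order of 1.62 and an N2-N5 bond order of 1.46.

We look at the two ends of partner A as well. At the nitrogen end we set -0.43 e on N5 at the reactant end of the path beside -0.35 e on N5 at the transition state. At the carbon end we set -0.19 e on C6 at the reactant end of the path beside -0.14 e on C6 at the transition state.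

Now we ask how far along the path the saddle point lies. C6-C3 has made 28% of its change in bond order, and N5-C4 has made 26% of its change in bond order. The two forming bonds have made 27% of their change in bond order on average. The blind forecast that the transition state would be early holds: the saddle point is early.

That leaves the energies, and we start a fresh corner of the board for them. What follows is electronic energy at ωB97M-V/def2-TZVP on geometries from B3LYP-D3(BJ)/def2-SVP in the gas phase, with each barrier counted from the complex of the two partners, wherever nothing else is named. Across the whole path, the calculation gives a reaction energy that comes to -60.5 kcal/mol in electronic energy between the minima at the two ends of the path at ωB97M-V/def2-TZVP//B3LYP-D3(BJ)/def2-SVP in the gas phase.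

The frontier orbitals of the two partners get a line of their own: the gap from the HOMO of partner B to the LUMO of partner A at B3LYP-D3(BJ)/def2-SVP, 6.8 eV, is larger than the gap from the HOMO of partner A to the LUMO of partner B at B3LYP-D3(BJ)/def2-SVP, 6.2 eV. Then we divide the cost of reaching the saddle point between the partners. The electronic distortion energy of partner B at B3LYP-D3(BJ)/def2-SVP in the gas phase, 7.1 kcal/mol, is smaller than that of partner A, 12.7 kcal/mol. The 12.7 kcal/mol of electronic energy to distort partner A, the 7.1 kcal/mol of electronic energy to distort partner B and the electronic interaction energy of -14.1 kcal/mol between them add up to the barrier of 5.7 kcal/mol in electronic energy above the separated molecules at B3LYP-D3(BJ)/def2-SVP in the gas phase.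

The last entry on the board is the number we came for, and the calculation gives a 15.1 kcal/mol barrier in electronic energy above the complex of the two partners at ωB97M-V/def2-TZVP//B3LYP-D3(BJ)/def2-SVP in the gas phase. The blind forecast of 15.0 kcal/mol for the barrier in electronic energy above the complex of the two partners at ωB97M-V/def2-TZVP//B3LYP-D3(BJ)/def2-SVP in the gas phase was 0.1 kcal/mol too low, which counts as a hit.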